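The reactant `CC(=O)N(C)[C:5]1=[CH:7][CH2:1][C:8](=[O:3])[CH2:4]1` is a cyclic ketone with a single substituent. Its ring has five atoms. The carbonyl carbon C8, with its oxygen O3, stands between the two methylene carbons C1 and C4, and the ring double bond joins C5 to C7. C5 carries an amide nitrogen, which also bears a methyl group and an acetyl group, while C7 carries one hydrogen. The methylene carbon C4 is therefore attached to the substituted alkene carbon, and C1 is attached to the unsubstituted one. The products as drawn are the diene `[CH2:1]=[CH:7][C:5](=[CH2:4])N(C)C(C)=O` and carbon monoxide `[C-:8]#[O+:3]`. Reading across the reaction, C1-C8 breaks and C4-C8 breaks. C1-C7 rises to a double bond, C5-C4 rises to a double bond, C8-O3 rises to a triple bond, and C7-C5 drops to a single bond.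

From these structures one would expect a cheletropic extrusion of carbon monoxide in one concerted event, with a single transition state and no intermediate. The forecaster reasoned that two carbon-carbon sigma bonds would have to weaken at once while the pi system reorganized. It reasoned that the nitrogen on C5 would lower the barrier somewhat by feeding electron density into the ring double bond and conjugating with the developing diene. The substituent should also separate the two cleaving bonds. The forecaster mistakenly argued that stretching C4-C8 first would place the nitrogen at a terminus of a transient allylic array over C5, C7 and C1; the nitrogen would in fact be on the central carbon of an array over C4, C5 and C7. It also wrongly held that stretching C1-C8 first would place the nitrogen at the central position of the array over C5, C7 and C1, where it should help much less; the nitrogen-bearing C5 is in fact a terminus of that array. From these mistaken premises the forecaster concluded that C4-C8 would lengthen ahead of C1-C8 on an asynchronous path. It judged the reaction to be close to thermoneutral and expected a transition state roughly midway.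

The path can now be followed through the calculation. The level is B3LYP-D3(BJ)/def2-SVP in the gas phase and the energies are given in electronic energy, unless something else is named; a barrier is counted from the minimum at the reactant end of the path. By bond order is meant the Wiberg bond order in the IAO basis, by charge the IAO charge.

Near the reactant end, attention belongs on the two bonds at C8: at 1% of the stretch of the path in which the bonds change the electronic energy at B3LYP-D3(BJ)/def2-SVP in the gas phase is 15.9 kcal/mol above the minimum at the reactant end of the path, with C1-C8 at 1.61 Å (bond order 0.91), C4-C8 at 1.59 Å (0.91).

The next thing to locate is the saddle point between the two ends of the path. The transition state lies at 51% of the stretch of the path in which the bonds change. The blind forecast that the transition state would be central holds: judged by how far the bond changes have come, the transition state is central. The calculation assigns this saddle point a 52.0 kcal/mol barrier in electronic energy above the minimum at the reactant end of the path at B3LYP-D3(BJ)/def2-SVP in the gas phase. Beside it stands a 54.1 kcal/mol barrier in electronic energy above the minimum at the reactant end of the path at ωB97M-V/def2-TZVP//B3LYP-D3(BJ)/def2-SVP in the gas phase. For the height of the step, the blind forecast of 45.0 kcal/mol for the barrier in electronic energy above the minimum at the reactant end of the path at B3LYP-D3(BJ)/def2-SVP in the gas phase came out 7.0 kcal/mol too low.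

How do the two ring bonds to C8 relate to each other along the way? Concerning their sequence, the blind forecast that C4-C8 would change before C1-C8 along the path does not hold: along the path C1-C8 and C4-C8 change together. C1-C8 is half changed at 45% of the stretch of the path in which the bonds change, and C4-C8 is half changed at 47% of that stretch. At the transition state, C1-C8 and C4-C8 are about equally far along.

The overall form of the path remains to be stated. The blind forecast that the path would run in one stage holds: the path has a single stage.

Toward the product end of the stretch, the same two bonds come back into view: at 99% of the stretch of the path in which the bonds change the electronic energy at B3LYP-D3(BJ)/def2-SVP in the gas phase is 36.3 kcal/mol above the minimum at the reactant end of the path, with C1-C8 at 2.72 Å (bond order 0.05), C4-C8 at 2.63 Å (0.07).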